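I start from the drawing: `CC(=O)[C:4](=[CH2:9])/[CH:11]=[CH:5]\[CH:8]=[CH:6]/[CH3:10]`. C10 is the methyl carbon at the end of the chain, and H10 is one of its hydrogens. C4 carries the acetyl group and the methylene end C9. C11 stands next to C4 and bears one hydrogen. Between C10 and C11 lie C6, C8 and C5. The carbon-carbon double bonds are C6-C8, C5-C11 and C4-C9. I see two carbons that can take H10: C11 and C9. I commit to that fork.

The one-five hydrogen shift is the first branch: `C=C(C(C)=O)/[CH:11]=[CH:5]\[CH:8]=[CH:6]/[CH3:10]>>C=C(C(C)=O)[CH2:11]/[CH:5]=[CH:8]\[CH:6]=[CH2:10]`. H10-C10 breaks and H10-C11 forms. C10-C6 and C8-C5 rise to double bonds. C6-C8 and C5-C11 drop to single bonds. The acetyl-bearing C4 keeps its double bond to C9 on this branch.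

The one-seven hydrogen shift is the second branch: `CC(=O)[C:4](=[CH2:9])/[CH:11]=[CH:5]\[CH:8]=[CH:6]/[CH3:10]>>CC(=O)/[C:4]([CH3:9])=[CH:11]/[CH:5]=[CH:8]\[CH:6]=[CH2:10]`. H10-C10 breaks here too, and H10-C9 forms. The same shift of double bonds runs one stretch further down the chain. C11-C4 rises to a double bond, and C4-C9 drops to a single bond. C9 ends up as a methyl carbon. So both branches share the bond that breaks and differ in the carbon that receives H10.

What would one expect from these structures? The forecaster reasoned that a one-five shift in an open chain would have an intrinsically high barrier. It reasoned that the product of that shift would lose conjugation between the enone and the diene. The forecaster pictured the chain of the one-seven shift coiling into a helical shape. It argued that the longer conjugated path would spread the developing charge over more atoms. It expected the acetyl group to polarize the reorganizing system. The forecaster expected that the one-seven shift would have the lower barrier, and it guessed a size for the gap.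

Barriers now. What follows is electronic energy at ωB97M-V/def2-TZVP on geometries from B3LYP-D3(BJ)/def2-SVP in the gas phase, with each barrier counted from the reactant at its lowest located minimum, wherever nothing else is named. The blind forecast that the one-seven hydrogen shift to EZ-alkenes path would have the lower barrier holds: the barrier in electronic energy above the reactant at its lowest located minimum at ωB97M-V/def2-TZVP//B3LYP-D3(BJ)/def2-SVP in the gas phase on the one-seven hydrogen shift to EZ-alkenes path, 23.7 kcal/mol, is lower than that on the one-five hydrogen shift to Z-alkene path, 39.0 kcal/mol. On the size of the gap, the blind forecast of 11.0 kcal/mol for the gap by which the one-seven hydrogen shift to EZ-alkenes path would lie below the other, both barriers taken in electronic energy above the reactant at its lowest located minimum at ωB97M-V/def2-TZVP//B3LYP-D3(BJ)/def2-SVP in the gas phase, came out 4.3 kcal/mol too small.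

I turn to geometry. By bond order is meant the Wiberg bond order in the IAO basis, at B3LYP-D3(BJ)/def2-SVP. I take the one-five shift and look at the two bonds to H10. The calculation finds lengths of 1.46 Å for H10-C11 and 1.43 Å for H10-C10 at the transition state of the one-five hydrogen shift to Z-alkene path. H10-C11 stands at 47% of its change in bond order, and H10-C10 stands at 52% of its change in bond order. At the transition state of the one-five hydrogen shift to Z-alkene path, H10-C10 and H10-C11 are about equally far along.

Next, the one-seven shift. The optimised structure has lengths of 1.37 Å for H10-C9 and 1.35 Å for H10-C10 at the transition state of the one-seven hydrogen shift to EZ-alkenes path. H10-C9 stands at 47% of its change in bond order, and H10-C10 stands at 50% of its change in bond order. H10-C10 and H10-C9 are about equally far along at the transition state of the one-seven hydrogen shift to EZ-alkenes path.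

I set the two paths side by side. The one-seven hydrogen shift to EZ-alkenes path is favoured over the one-five hydrogen shift to Z-alkene path, of the paths computed, and the barrier in electronic energy above the reactant at its lowest located minimum at ωB97M-V/def2-TZVP//B3LYP-D3(BJ)/def2-SVP in the gas phase of the one-seven hydrogen shift to EZ-alkenes path lies 15.3 kcal/mol below that of the one-five hydrogen shift to Z-alkene path. One check on the same pair of barriers comes from the geometry's own method. The barrier in electronic energy above the reactant at its lowest located minimum at B3LYP-D3(BJ)/def2-SVP in the gas phase on the one-five hydrogen shift to Z-alkene path, 36.1 kcal/mol, is higher than that on the one-seven hydrogen shift to EZ-alkenes path, 16.3 kcal/mol. Then I ask how each reaction ends. The reaction energy in electronic energy between the reactant and the product, each at its lowest located minimum at ωB97M-V/def2-TZVP//B3LYP-D3(BJ)/def2-SVP in the gas phase on the one-five hydrogen shift to Z-alkene path, 0.8 kcal/mol, is higher than that on the one-seven hydrogen shift to EZ-alkenes path, -5.1 kcal/mol.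

Back to the two saddle points, one question at a time. How long is the breaking bond? H10-C10 at the transition state of the one-five hydrogen shift to Z-alkene path, 1.43 Å, is longer than that bond at the transition state of the one-seven hydrogen shift to EZ-alkenes path, 1.35 Å. How far has it changed? The share of its change in bond order that H10-C10 has made at the transition state of the one-five hydrogen shift to Z-alkene path, 52%, and that at the transition state of the one-seven hydrogen shift to EZ-alkenes path, 50%, are about the same. Where does the saddle point stand on each path? The transition state is central in both paths.

Does the H10-C10 distance at the transition state go along with the barrier in this pair?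

In this pair the lower barrier in electronic energy above the reactant at its lowest located minimum at ωB97M-V/def2-TZVP//B3LYP-D3(BJ)/def2-SVP in the gas phase goes with the shorter H10-C10 distance at the transition state.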